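How far along its path does the saddle point of this rearrangement lie, and does this step go with the others of its class?

Let us stand at the reactant end of the path, where no bond has started to change, and look at the reaction as drawn: `CC(C)C[C:2]([O:7][CH2:1][C:5]#[CH:4])=[CH2:8]>>CC(C)C[C:2](=[O:7])[CH2:8][CH:4]=[C:5]=[CH2:1]`. The step drawn here, read from left to right, is a propargyl Claisen-type [3,3]-sigmatropic rearrangement to an allene.

The reactant, `[CH:4]#[C:5][CH2:1][O:7][C:2](=[CH2:8])CC(C)C`, is an enol ether with a propargyl group on its oxygen. Read it atom by atom. C2 is the central carbon of the enol ether: it holds O7, it is doubly bonded to the methylene carbon C8, and it carries an isobutyl group. O7 is the ether oxygen and links C2 to C1. C1 is a methylene carbon joined to C5. C5 and C4 share the triple bond, and C4 is the alkyne end, with one hydrogen on it. The chain of reacting atoms therefore runs C8, C2, O7, C1, C5, C4, and its two ends, C8 and C4, are not yet bonded to each other.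

Now go to the other end of the path, the product `[CH2:1]=[C:5]=[CH:4][CH2:8][C:2](=[O:7])CC(C)C`, and compare it atom by atom. C8-C4 forms, which joins the two ends of the chain. O7-C1 breaks, which frees the propargyl carbons from the oxygen. That makes one bond formed and one bond broken, and the other four bonds of the chain stay in place and change their order. C2-O7 rises to a double bond, so C2 and O7 are now the carbonyl group of a ketone. C8-C2 drops to a single bond, and C8 becomes a methylene link between the carbonyl carbon C2 and C4. C1-C5 rises to a double bond, and C5-C4 drops from a triple to a double bond, so C4, C5 and C1 make up the allene, with C5 at its centre and C1 as its methylene end.

At the saddle point between these two structures the reacting atoms form a ring of six atoms. The isobutyl group stays on C2 from one end of the path to the other. Apart from that group, the reacting atoms carry hydrogens alone: two on C8, two on C1, one on C4 and none on C5.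

Energies are electronic, at B3LYP-D3(BJ)/def2-SVP in the gas phase, counted from the minimum at the reactant end of the path; how far a bond has come means the share made of its change in Wiberg bond order between the path's two ends. This step's barrier is 23.8 kcal/mol and its reaction energy -28.8 kcal/mol. The saddle point in numbers: C8-C4 2.11 Å (bond order 0.39) and O7-C1 1.70 Å (bond order 0.60). On the mean the two forming and breaking bonds have come 38% of their way at the saddle point; the 190 steps of its class computed alike show a median of 38%, eight of ten between 35% and 41%: this step lies inside that span. Cut in two at their median reaction energy, -24.2 kcal/mol, these steps part so: the more downhill half has its saddle points at a median of 37%, the other half at 40%: in this class the bonds have come less far at the saddle points of the more downhill steps; this step is of the more downhill half. The 154 classes computed alike, cut in three by their median reaction energies: in the most downhill third (-108.0 kcal/mol to -35.0 kcal/mol) the classes' saddle points lie at a median of 26%, in the middle third at 39%, in the third at the uphill end (-10.0 kcal/mol to +38.3 kcal/mol) at 51%; this step's class, at -24.2 kcal/mol, is of the middle third; for related steps textbooks know this direction, the more downhill the earlier the saddle point, as the Hammond postulate. Eight of ten or more of the steps of this step's class keep within 3 points of its median; allow for as much on a next step of the class; less far the more downhill that next step is.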